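Notes for later on the nitrone plus alkyne fork. Start with the drawing. The nitrone is `C/[CH:6]=[N+:5](/C)[O-:4]`: C6 carries one methyl group and one hydrogen, N5 carries the other methyl group and the formal positive charge, and O4 is the terminal oxygen with the formal negative charge. C6 is double-bonded to N5. The alkyne is `CC(=O)N(C)C[C:9]#[CH:1]`: C1 is the bare terminus with its hydrogen, and C9 is the internal carbon. C9 carries a methylene, and that methylene leads on to the nitrogen of an amide group. So the amide nitrogen sits one atom away from C9, and nothing but hydrogen sits on C1.

Which end meets which is the whole question. Each product is a five-membered ring holding C6, N5, O4 and the two alkyne carbons, and on either path C6-N5 drops to a single bond and C1-C9 drops to a double bond. One path is `C/[CH:6]=[N+:5](/C)[O-:4].CC(=O)N(C)C[C:9]#[CH:1]>>CC(=O)N(C)C[C:9]1=[CH:1][C@H:6](C)[N:5](C)[O:4]1`: C6-C1 forms and O4-C9 forms. That path goes by the name substituted carbon at oxygen, and its product is `CC(=O)N(C)CC1=C[C@H](C)N(C)O1`. The other is `C/[CH:6]=[N+:5](/C)[O-:4].CC(=O)N(C)C[C:9]#[CH:1]>>CC(=O)N(C)C[C:9]1=[CH:1][O:4][N:5](C)[C@@H:6]1C`: C6-C9 forms and O4-C1 forms. That one goes by the name substituted carbon at carbon, and its product is `CC(=O)N(C)CC1=CON(C)[C@@H]1C`.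

Next, what a forecaster thought from the structures alone. The forecaster reasoned that the nucleophilic oxygen end of the dipole would prefer the internal carbon C9. It reasoned that the carbon end with its methyl group would prefer the terminal carbon C1. The forecaster thought that C6 and C9 would have to approach each other directly on the other path. It reasoned that the methyl group on C6 and the methylene on C9 would interfere there. The forecaster also expected a poorer electronic match for O4 at the bare terminus. The forecaster expected that the substituted carbon at oxygen path would have the lower barrier. It judged that the alkyne substituent would polarize the triple bond only weakly, and it guessed a figure for the gap from that.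

Barriers now. The setting, unless another is named: electronic energy, ωB97M-V/def2-TZVP//B3LYP-D3(BJ)/def2-SVP, the gas phase, with a barrier measured from the separated molecules. The blind forecast that the substituted carbon at oxygen path would have the lower barrier holds: the barrier in electronic energy above the separated molecules at ωB97M-V/def2-TZVP//B3LYP-D3(BJ)/def2-SVP in the gas phase on the substituted carbon at oxygen path, 11.4 kcal/mol, is lower than that on the substituted carbon at carbon path, 13.7 kcal/mol. As for the size of the gap, the blind forecast of 2.0 kcal/mol for the gap by which the substituted carbon at oxygen path would lie below the other, both barriers taken in electronic energy above the separated molecules at ωB97M-V/def2-TZVP//B3LYP-D3(BJ)/def2-SVP in the gas phase, came out 0.3 kcal/mol too small, which counts as a hit. Set side by side, the barrier in electronic energy above the separated molecules at ωB97M-V/def2-TZVP//B3LYP-D3(BJ)/def2-SVP in the gas phase of the substituted carbon at carbon path lies 2.3 kcal/mol above that of the substituted carbon at oxygen path. In the calculation, the substituted carbon at oxygen path is favoured over the substituted carbon at carbon path, of the paths computed.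

At the product end, the reaction energy in electronic energy between the separate, relaxed molecules of the two sides at ωB97M-V/def2-TZVP//B3LYP-D3(BJ)/def2-SVP in the gas phase on the substituted carbon at oxygen path, -52.1 kcal/mol, is lower than that on the substituted carbon at carbon path, -49.6 kcal/mol.

Now the two transition states themselves. The reacting atoms form a ring of five atoms on both paths. A definition to keep straight from here on: by bond order is meant the Wiberg bond order in the IAO basis, by charge the IAO charge, at B3LYP-D3(BJ)/def2-SVP. On position along the path, the transition state is early in both paths. Then the shared ground: the two paths are about the same in the mean share of their change in bond order that the two forming bonds have made and the charge on C6, all at the transition state. What is left to look at is the balance between the forming bonds, and the charges. On that balance, the synchronicity at the transition state of the substituted carbon at oxygen path, 0.89, is smaller than that at the transition state of the substituted carbon at carbon path, 0.99. Looking at the substituted carbon at carbon path alone, C6-C9 and O4-C1 are about equally far along at the transition state of the substituted carbon at carbon path.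

Charge next, starting from the oxygen. The charge on O4 at the transition state of the substituted carbon at oxygen path, -0.46 e, is more negative than that at the transition state of the substituted carbon at carbon path, -0.42 e. The alkyne carbons come next, with -0.28 e on C1 at the transition state of the substituted carbon at oxygen path and 0.00 e on C9. The same two carbons on the rival path carry -0.13 e on C9 at the transition state of the substituted carbon at carbon path and -0.16 e on C1.

A last look at the energies: the barrier in electronic energy above the separated molecules at B3LYP-D3(BJ)/def2-SVP in the gas phase on the substituted carbon at carbon path, 8.4 kcal/mol, is higher than that on the substituted carbon at oxygen path, 6.3 kcal/mol.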